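Which bonds have to be made and broken, named by their labelled atoms, when `CCC[C:6]#[N+:4][N-:8][C:7](c1ccccc1)=[O:9]>>CCC[c:6]1[n:4][n:8][c:7](-c2ccccc2)[o:9]1` is read from left to right?

The step drawn here, read from left to right, is a ring closure of an N-acyl nitrile imine to a 1,3,4-oxadiazole.

The one bond to be made is C6-O9, and it closes the ring. No pair of labelled atoms bonded on the left side is parted on the right side. With the product drawn in one form of alternating single and double bonds, C6-N4 drops from a triple to a double bond, C7-O9 drops to a single bond, and N8-C7 rises to a double bond. One molecule stands on each side, and the two are isomers. The reactant `CCC[C:6]#[N+:4][N-:8][C:7](=[O:9])c1ccccc1` is an open chain carrying two formal charges, plus on N4 and minus on N8. In it, O9 is the carbonyl oxygen on C7, and C6 is the carbon of the triple bond. The product `CCC[c:6]1[n:4][n:8][c:7](-c2ccccc2)[o:9]1` carries no formal charge and holds a five-membered ring of C6, N4, N8, C7 and O9. C6 bears a propyl group, and C7 bears a phenyl group.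

The class is one in which one molecule becomes another; the two reaction energies told here are taken between the reactant and the product, each at its lowest located minimum, as the product side's energy less the reactant side's; the geometries, the harmonic frequencies and the energies all come from one level, B3LYP-D3(BJ)/def2-SVP in the gas phase. This step's reaction energy is -30.0 kcal/mol in electronic energy and -28.5 kcal/mol with zero-point energy: a correction of +1.5 kcal/mol. Zero-point energy is what vibrations hold even at absolute zero; the number of molecules stays the same, so no free motion is traded for vibration: the correction comes from vibrations that have grown stiffer or softer. Leaving the class aside and counting all 14,077 computed steps in which one molecule becomes another, none larger than 26 non-hydrogen atoms, 0.0 kcal/mol is the median correction, and from -0.9 kcal/mol to +1.8 kcal/mol lie four in five; so a step of no known class is estimated by its electronic reaction energy unchanged, with 1.8 kcal/mol as the margin. In this one class 134 steps are counted: median correction +1.6 kcal/mol, four fifths of them between +1.5 kcal/mol and +1.9 kcal/mol; this step's own correction lies at the lower end of that range. The finer rule puts the reaction energy with zero-point energy of a further step of the class at its electronic reaction energy plus 1.6 kcal/mol, margin 0.3 kcal/mol (how far that range reaches from its median); the margins told here describe the correction's spread, not the reaction energy's accuracy. Here the rule by the count of molecules leaves -30.0 kcal/mol as it stands, and the calculation gives -28.5 kcal/mol: a gap of 1.5 kcal/mol, inside that rule's margin of 1.8 kcal/mol. The class's rule on this step: -30.0 kcal/mol plus 1.6 kcal/mol gives -28.4 kcal/mol, 0.1 kcal/mol from the computed -28.5 kcal/mol, inside the class's margin of 0.3 kcal/mol; here the class's rule comes nearer. B3LYP-D3(BJ)/def2-SVP puts this step's electronic reaction energy too high: on the same geometries ωB97M-V/def2-TZVP gives -38.7 kcal/mol.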